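`O=c1o[cH:4][cH:9][cH:5][cH:8]1.C[C:3](C)=[CH2:7]>>C[C:3]1(C)[C@H:4]2OC(=O)[C@H:8]([CH:5]=[CH:9]2)[CH2:7]1`

`O=c1o[cH:4][cH:9][cH:5][cH:8]1.C[C:3](c1ccc(F)cc1)=[CH2:7]>>C[C@@:3]1(c2ccc(F)cc2)[C@H:4]2OC(=O)[C@H:8]([CH:5]=[CH:9]2)[CH2:7]1`

The two reactions shown share their class: either one, taken from left to right as drawn, is a Diels-Alder reaction of a 2-pyrone with an alkene.

The methyl member and the 4-fluorophenyl member start from the same pyrone, in which C8, C5, C9 and C4 run in that order from the carbonyl carbon round to the ring oxygen. Its partner on the left-hand side is in each case an alkene with a methylene end, C7, doubly bonded to C3, and with a methyl group on C3. C3 carries one further group, and that group is the one change between the members: a second methyl group in the methyl member, a 4-fluorophenyl group in the 4-fluorophenyl member. On the right-hand side of each reaction stands a single molecule, a bridged bicycle. Two bonds form, the same two in both members: C8-C7 and C4-C3. No pair of atoms bonded on the left-hand side is parted: C7-C3 drops to a single bond, as do C8-C5 and C9-C4, and C5-C9 rises to a double bond. The ring oxygen on C4 and the carbonyl carbon on C8 now form a bridge between these two atoms. The changed group stands directly on C3 on both sides, an atom whose bonds change: on the left-hand side on a carbon of the alkene double bond, on the right-hand side on a ring carbon bonded to C4 and C7. The fluorine stands on the aryl ring carbon opposite the one bonded to C3.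

The four numbers rest on the structures optimised in the gas phase; reaction energies are ranked with their signs, the more negative being the lower, and not ranked at 1.0 kcal/mol or less apart; right-hand side less left-hand side, taken between the separate, relaxed molecules of the two sides: that is either member's reaction energy; only the medium changes; the reaction energies stay electronic and at B3LYP-D3(BJ)/def2-SVP.

In the gas phase the methyl member shows a reaction energy of -24.1 kcal/mol, the 4-fluorophenyl member one of -20.6 kcal/mol; the difference comes to 3.5 kcal/mol, and the lower value belongs to the methyl member.

Taken in a conductor-like polarizable continuum model of acetonitrile, the reaction energy is -23.2 kcal/mol in the methyl member's case and -20.0 kcal/mol in the 4-fluorophenyl member's, so that the methyl member lies 3.2 kcal/mol lower.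

The difference, the 4-fluorophenyl member's reaction energy less the methyl member's, is what a formal exchange would cost or give: the 4-fluorophenyl member's reaction forwards together with the methyl member's backwards.

The shifts from the gas phase to the conductor-like model of acetonitrile are +0.9 kcal/mol (the methyl member) and +0.6 kcal/mol (the 4-fluorophenyl member); the difference reads +3.5 kcal/mol in the gas phase and +3.2 kcal/mol in the conductor-like model of acetonitrile and so changes by 0.3 kcal/mol.

From 125 reactions of this class 178 pairs were formed and counted: 0.4 kcal/mol is the median size of a difference's change, 1.0 kcal/mol that of a reaction energy's shift; in eight pairs out of ten the change is 0.8 kcal/mol or less; a lower member is named in the gas phase in 124 pairs; in the conductor-like model of acetonitrile that member stays lower in 115, gives way in none, and the call is too close in 9; this pair is part of that count.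

Looking ahead to the next pair of this class, take the difference in the conductor-like model of acetonitrile to be its value in the gas phase: within 0.8 kcal/mol of that value eight times out of ten; the ranking is kept in 115 of 124 ranked pairs; one reaction energy alone shifts by 1.0 kcal/mol in the median, at least double the 0.4 kcal/mol of a difference; the 0.8 kcal/mol reflects how the differences scatter, not how accurate the continuum model is.

In this pair the difference changes by 0.3 kcal/mol, within the rule's 0.8 kcal/mol; the ranking is the same both times: the methyl member lies lower in the gas phase and in the conductor-like model of acetonitrile.

How often such an estimate holds was counted on some computed cases of the class; for further cases it may hold less often.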